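`CO/[CH:2]=[CH:1]/[CH:4]=[O:6].C[C:9](C)=[CH2:7]`

The bonds we have to make are C2-C7 and O6-C9, and we write them beneath the step as drawn: `CO/[CH:2]=[CH:1]/[CH:4]=[O:6].C[C:9](C)=[CH2:7]>>CO[C@@H:2]1[CH:1]=[CH:4][O:6][C:9](C)(C)[CH2:7]1`.

Let us read the board atom by atom. C2 carries the methoxy group, C4 is the aldehyde carbon and O6 is its oxygen. In the other molecule, C7 is the methylene end and C9 carries the two methyl groups. C2-C1 drops to a single bond, C4-O6 drops to a single bond, and C7-C9 drops to a single bond. C1-C4 rises to a double bond. C2 now joins C7 and O6 joins C9, so a six-membered ring closes with one oxygen in it, and the methoxy group stays on C2.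

As drawn, from left to right, this step is a hetero-Diels-Alder reaction of a heterodiene with an alkene.

We locate the saddle point and the minima on both sides at B3LYP-D3(BJ)/def2-SVP. The other two levels are single points on those geometries. So we have three questions for the board. How high is the barrier? How far does that number differ from level to level? And what energy separates the two sides of the equation?

The setting, unless another is named: electronic energy, B3LYP-D3(BJ)/def2-SVP, the gas phase, with a barrier measured from the separated molecules. We begin with the level of the geometry, where the saddle point stands at a 19.3 kcal/mol barrier above the separated molecules, in electronic energy at B3LYP-D3(BJ)/def2-SVP in the gas phase. Our next single point returns a 20.9 kcal/mol barrier above the separated molecules, in electronic energy at M06-2X/6-31G(d)//B3LYP-D3(BJ)/def2-SVP in the gas phase. The remaining one returns a 22.3 kcal/mol barrier above the separated molecules, in electronic energy at ωB97X-D/def2-SVP//B3LYP-D3(BJ)/def2-SVP in the gas phase.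

Now we turn to the two ends of the step, in the same order. We start from a reaction energy that comes to -24.6 kcal/mol between the separate, relaxed molecules of the two sides, in electronic energy at B3LYP-D3(BJ)/def2-SVP in the gas phase. Beside it we write a reaction energy that comes to -31.6 kcal/mol between the separate, relaxed molecules of the two sides, in electronic energy at M06-2X/6-31G(d)//B3LYP-D3(BJ)/def2-SVP in the gas phase. The last entry in this column is a reaction energy that comes to -29.9 kcal/mol between the separate, relaxed molecules of the two sides, in electronic energy at ωB97X-D/def2-SVP//B3LYP-D3(BJ)/def2-SVP in the gas phase.

Back to the barrier, then, and to the difference from the level of the geometry. For our next level, in electronic energy in the gas phase, the change from B3LYP-D3(BJ)/def2-SVP to M06-2X/6-31G(d)//B3LYP-D3(BJ)/def2-SVP raises the barrier, counted from the separated molecules, by 1.6 kcal/mol. For the remaining level, in electronic energy in the gas phase, the change from B3LYP-D3(BJ)/def2-SVP to ωB97X-D/def2-SVP//B3LYP-D3(BJ)/def2-SVP raises the barrier, counted from the separated molecules, by 3.0 kcal/mol.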